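In the reactant `C[CH:3](O[C:6](=[O:9])O)[C:1](=O)[OH:5]`, C3 carries a methyl group, one hydrogen, the carboxyl carbon C1 and an oxygen. That oxygen leads on to C6, the carbon of a carbonate group. C6 bears a hydroxyl group and the doubly bonded O9. The carboxyl group at C1 holds the hydroxyl oxygen O5, and H5 sits on O5. The step as drawn is `C[CH:3](O[C:6](O)=[O:9])[C:1](=O)[OH:5]>>C[CH:3]1O[C:6]1(O)[OH:9].O=[C:1]=[O:5]`. On the right stand `C[CH:3]1O[C:6]1(O)[OH:9]` and carbon dioxide, `O=[C:1]=[O:5]`, which takes C1 and O5 with it. In the organic product, C3 keeps its methyl group and its oxygen, and C6 now carries two hydroxyl groups, one of them made of O9 and H5. C3, the bridging oxygen and C6 make up a three-membered ring in that product.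

Two bonds form, C3-C6 and O9-H5, and two break, C3-C1 and O5-H5. C1-O5 rises to a double bond, and C6-O9 drops to a single bond. C3 thus exchanges C1 for C6 as a bonding partner, while H5 passes from O5 to O9. The reacting atoms form a ring of six atoms in the transition state.

From these structures the forecaster reasoned that the step would combine decarboxylation, ring closure and a proton shift. It reasoned that C3-C1 was a strong carbon-carbon bond and that the small ring with two hydroxyl groups on one carbon would be a heavy burden. Loss of carbon dioxide should give some compensation, but the product side should still lie above the reactant in electronic energy. The transition state should then come late on the path and resemble the closed ring. The forecaster expected the proton shift to run ahead. H5 would move toward O9 first and polarise C6, and only then would the cleavage of C3-C1 and the formation of C3-C6 reach their critical point. That sequence would make the path asynchronous, with two stages over a single transition state. The forecaster argued that a strong bond breaking, a ring forming and poorly stabilised charges would all push the barrier up.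

The calculation now takes over the account. What follows is electronic energy at B3LYP-D3(BJ)/def2-SVP in the gas phase wherever nothing else is named, with each barrier counted from the minimum at the reactant end of the path. The bond orders are of Wiberg's kind, in the IAO basis and the charges are IAO charges. The four bonds to read along the path are C3-C6, O9-H5, C3-C1 and O5-H5. Where does the top of the barrier lie, and what do these bonds look like there? The transition state comes at 62% of the stretch of the path in which the bonds change. At 62% of the stretch of the path in which the bonds change the electronic energy at B3LYP-D3(BJ)/def2-SVP in the gas phase is 60.7 kcal/mol above the minimum at the reactant end of the path, with C3-C6 at 1.88 Å (bond order 0.40), O9-H5 at 1.03 Å (0.63), C3-C1 at 2.06 Å (0.39), O5-H5 at 1.46 Å (0.22). The climb to this saddle point comes out as a 60.7 kcal/mol barrier in electronic energy above the minimum at the reactant end of the path at B3LYP-D3(BJ)/def2-SVP in the gas phase. Right beside it stands a 64.1 kcal/mol barrier in electronic energy above the minimum at the reactant end of the path at ωB97M-V/def2-TZVP//B3LYP-D3(BJ)/def2-SVP in the gas phase. As for the height, the blind forecast of 62.0 kcal/mol for the barrier in electronic energy above the minimum at the reactant end of the path at B3LYP-D3(BJ)/def2-SVP in the gas phase lies 1.3 kcal/mol over the calculated value and counts as a hit. The blind forecast that the transition state would be late holds: judged by how far the bond changes have come, the transition state is late.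

How do the four bonds compare at the saddle point? At the transition state, O9-H5 is further along than C3-C1, and O5-H5 is further along than C3-C1 at the transition state. In the same comparison, at the transition state, C3-C6 is less advanced than O9-H5, and at the transition state, O5-H5 is further along than C3-C6.

Do the bonds change together or one after the other? O9-H5 reaches half of its change at 51% of the stretch of the path in which the bonds change; O5-H5 reaches half of its change at 51% of that stretch; C3-C1 reaches half of its change at 58% of that stretch. For the new ring bond, C3-C6 reaches half of its change at 66% of that stretch. On the sequence of these bonds, the blind forecast that O9-H5 would change before C3-C1 along the path has the numbers leaning in its favour: they put O9-H5 ahead, though not by enough on every measure for a firm call. For the shape of the path, the forecast that the path would run in two stages does not hold: the path has a single stage.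

Beyond the saddle point, the same four bonds are worth reading again at a point close to the end of the stretch. At 97% of the stretch of the path in which the bonds change the electronic energy at B3LYP-D3(BJ)/def2-SVP in the gas phase is 38.8 kcal/mol above the minimum at the reactant end of the path, with C3-C6 at 1.54 Å (bond order 0.88), O9-H5 at 0.97 Å (0.79), C3-C1 at 2.46 Å (0.03), O5-H5 at 1.76 Å (0.06). The point at 97% of that stretch is not the path's end: its energy stands 16.2 kcal/mol above the minimum at the product end of the path. The step has a reaction energy of 22.6 kcal/mol in electronic energy between the minima at the two ends of the path at B3LYP-D3(BJ)/def2-SVP in the gas phase.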